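Before any energy, what does the drawing itself establish? Here is the step: `[H]/N=C/[CH:5]=[N:4]\[C:8](=C)[C:3](C)(C)[CH3:6]>>C[C:3](C)=[CH2:6].[H]/N=C/[CH2:5][N:4]=[C:8]=C`. C3 is a quaternary carbon: it carries two methyl groups and the methyl carbon C6, and its fourth bond goes to C8. C8 holds a methylene end and N4. N4 is doubly bonded to C5, and C5 carries a second imine group.

What has to change? H6 is bonded to C6 on the left of the arrow and to C5 on the right. C6-H6 breaks and C5-H6 forms. C3-C8 breaks as well, and this releases the alkene that holds C3 and C6. C3-C6 rises to a double bond, C8-N4 rises to a double bond, and C5-N4 drops to a single bond. At the saddle point the reacting atoms form a ring of six atoms: H6, C6, C3, C8, N4 and C5.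

The saddle point and the minima on both sides were optimised at B3LYP-D3(BJ)/def2-SVP, and the other levels here are single points on those geometries. Three things stay open. How high does this saddle point stand above the reactant end? Does that height depend on the level at which the energy is taken? And how large is the reaction energy at each level?

The level is B3LYP-D3(BJ)/def2-SVP in the gas phase and the energies are given in electronic energy, unless something else is named; a barrier is counted from the minimum at the reactant end of the path. What does the dispersion term contribute? At B3LYP-D3(BJ)/def2-SVP, in electronic energy, the D3(BJ) dispersion term moves the barrier, counted from the minimum at the reactant end of the path, by 0.2 kcal/mol, which counts as about the same. And what happens on passing to the remaining level, which differs in functional and basis set alike? Going from B3LYP-D3(BJ)/def2-SVP to ωB97M-V/def2-TZVP//B3LYP-D3(BJ)/def2-SVP, in electronic energy in the gas phase, raises the barrier, counted from the minimum at the reactant end of the path, by 7.9 kcal/mol.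

Those are shifts. What are the barriers themselves, level by level? Keeping the structures of the saddle point and of the minima on both sides as B3LYP-D3(BJ)/def2-SVP gave them, the barrier in electronic energy above the minimum at the reactant end of the path in the gas phase is 60.0 kcal/mol at B3LYP-D3(BJ)/def2-SVP, 60.2 kcal/mol at B3LYP/def2-SVP and 68.0 kcal/mol at ωB97M-V/def2-TZVP.

The sceptic's last question concerns the two ends of the path. How far apart do the two minima lie? The step carries a 29.1 kcal/mol reaction energy in electronic energy between the minima at the two ends of the path at B3LYP-D3(BJ)/def2-SVP in the gas phase. Next comes a 26.3 kcal/mol reaction energy in electronic energy between the minima at the two ends of the path at B3LYP/def2-SVP//B3LYP-D3(BJ)/def2-SVP in the gas phase. The third value is a 28.3 kcal/mol reaction energy in electronic energy between the minima at the two ends of the path at ωB97M-V/def2-TZVP//B3LYP-D3(BJ)/def2-SVP in the gas phase.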